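How do the two partners in this step actually join up, and which new bond comes first?

Let us take it slowly and begin with the drawing, because a lot can be read straight from it. The step as drawn is `C1CC1[N+:4](=[CH2:9])[O-:1].O=C/[CH:3]=[CH:7]/C(F)(F)F>>O=C[C@@H:3]1[O:1][N:4](C2CC2)[CH2:9][C@H:7]1C(F)(F)F`.

Start with the left-hand partner, `C1CC1[N+:4](=[CH2:9])[O-:1]`. N4 carries a formal positive charge and a cyclopropyl ring. O1 sits on N4 and carries a formal negative charge, and C9 is a methylene end joined to N4 by a double bond. O1 and C9 are the two outer atoms of this three-atom unit.

Now the other partner, `O=C/[CH:3]=[CH:7]/C(F)(F)F`. C3 and C7 are the two carbons of the alkene. C3 bears the formyl group, and C7 bears the trifluoromethyl group.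

The right-hand side tells you which atom meets which: `O=C[C@@H:3]1[O:1][N:4](C2CC2)[CH2:9][C@H:7]1C(F)(F)F`. O1 is now bonded to C3, the carbon with the formyl group, and C9 is bonded to C7, the carbon with the trifluoromethyl group. Two bonds form, C9-C7 and O1-C3, and the product holds a five-membered ring. C9-N4 drops to a single bond, and C7-C3 drops to a single bond. N4-O1 is drawn single on both sides. In the product, N4 and O1 carry no formal charge.

The step drawn here, read from left to right, is a 1,3-dipolar cycloaddition of a nitrone to an alkene.

The transition state of this path is endo, with the formyl group s-cis to the reacting C7-C3 double bond, and its reacting atoms form a ring of five atoms.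

Let me fix the terms for our walk from the reactant end onward: the level is B3LYP-D3(BJ)/def2-SVP in the gas phase, the energies are given in electronic energy and a barrier is counted from the complex of the two partners, unless something else is named. In the same way, bond orders are Wiberg bond orders in the IAO basis and charges are IAO charges.

Where does the transition state lie? The transition state comes at 43% of the stretch of the path in which the bonds change.

Look now at the two new bonds, C9-C7 and O1-C3. 43% into the stretch of the path in which the bonds change, the electronic energy at B3LYP-D3(BJ)/def2-SVP in the gas phase stands at 8.2 kcal/mol above the complex of the two partners; C9-C7 is 2.05 Å long (bond order 0.47), O1-C3 is 2.25 Å long (0.26).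

How high is the barrier? The calculation finds an 8.2 kcal/mol barrier at B3LYP-D3(BJ)/def2-SVP in the gas phase, in electronic energy, above the complex of the two partners. Beside it stands a 12.0 kcal/mol barrier at ωB97M-V/def2-TZVP//B3LYP-D3(BJ)/def2-SVP in the gas phase, in electronic energy, above the complex of the two partners.

Which of the two new bonds has come further at that saddle point? At the transition state, O1-C3 is less advanced than C9-C7.

And do the bonds change together or one after the other? Along the path C9-C7 changes before O1-C3. For the two bonds in turn, C9-C7 is half changed at 45% of the stretch of the path in which the bonds change, and O1-C3 is half changed at 69% of that stretch. The path has a single stage.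

Turn again to C9-C7 and O1-C3, on the far side of the transition state. 77% into the stretch of the path in which the bonds change, the electronic energy at B3LYP-D3(BJ)/def2-SVP in the gas phase stands at 1.4 kcal/mol below the complex of the two partners; C9-C7 is 1.62 Å long (bond order 0.88), O1-C3 is 1.90 Å long (0.58). At 77% of that stretch the path is not yet at its end: the energy there lies 19.1 kcal/mol above the minimum at the product end of the path. For the step as a whole, the calculation gives a -20.5 kcal/mol reaction energy at B3LYP-D3(BJ)/def2-SVP in the gas phase, in electronic energy, between the minima at the two ends of the path.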